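`N#C[C:1]1(C#N)[CH2:6][N:9]1c1ccc(-c2ccccc2Cl)cc1`

The bonds we have to watch are C1-C6 and N9-C6, and here is the step as drawn: `N#C[C:1]1(C#N)[CH2:6][N:9]1c1ccc(-c2ccccc2Cl)cc1>>N#C[C-:1](C#N)[N+:9](c1ccc(-c2ccccc2Cl)cc1)=[CH2:6]`. C1-C6 breaks, and N9-C6 rises to a double bond. No pair of atoms that stands apart in the reactant comes to be bonded. The three-membered ring of C1, C6 and N9 opens, while C1 and N9 stay joined. C1 carries the two cyano groups and ends with a formal negative charge, and N9 carries the aryl group and ends with a formal positive charge. As drawn, from left to right, this step is a ring opening of an aziridine to an azomethine ylide.

How high is the saddle point between these two structures? And which number do we write on the board, when one saddle point can be quoted in several kinds of energy, by several methods and in several media?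

We need a convention before we write anything: energies are given in electronic energy at ωB97M-V/def2-TZVP//B3LYP-D3(BJ)/def2-SVP in the gas phase, unless something else is named, and a barrier is counted from the reactant at its lowest located minimum. On that footing, the calculation places the saddle point at a barrier of 32.5 kcal/mol in electronic energy above the reactant at its lowest located minimum at ωB97M-V/def2-TZVP//B3LYP-D3(BJ)/def2-SVP in the gas phase.

Now we walk up the kinds of energy. Zero-point energy is the vibrational energy that a molecule keeps even at absolute zero. With that term counted, we have a barrier of 31.1 kcal/mol in electronic energy with zero-point energy above the reactant at its lowest located minimum at ωB97M-V/def2-TZVP//B3LYP-D3(BJ)/def2-SVP in the gas phase. Enthalpy comes next, with a barrier of 31.1 kcal/mol in enthalpy above the reactant at its lowest located minimum at ωB97M-V/def2-TZVP//B3LYP-D3(BJ)/def2-SVP in the gas phase. For free energy we write a barrier of 30.9 kcal/mol in free energy (harmonic, 1 atm) above the reactant at its lowest located minimum at ωB97M-V/def2-TZVP//B3LYP-D3(BJ)/def2-SVP in the gas phase. Our next entry treats the low modes separately, and it is a barrier of 31.0 kcal/mol in free energy (low modes after Grimme, 1 atm) above the reactant at its lowest located minimum at ωB97M-V/def2-TZVP//B3LYP-D3(BJ)/def2-SVP in the gas phase. Then comes the standard state, with a barrier of 30.9 kcal/mol in free energy (harmonic, 1 M) above the reactant at its lowest located minimum at ωB97M-V/def2-TZVP//B3LYP-D3(BJ)/def2-SVP in the gas phase. Both choices at once leave us with a barrier of 31.0 kcal/mol in free energy (low modes after Grimme, 1 M) above the reactant at its lowest located minimum at ωB97M-V/def2-TZVP//B3LYP-D3(BJ)/def2-SVP in the gas phase.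

We can walk the same ladder on the method that produced the geometries. There, going from electronic energy to electronic energy with zero-point energy at B3LYP-D3(BJ)/def2-SVP in the gas phase lowers the barrier, counted from the reactant at its lowest located minimum, by 1.4 kcal/mol. On the next rung, going from electronic energy to enthalpy at B3LYP-D3(BJ)/def2-SVP in the gas phase lowers the barrier, counted from the reactant at its lowest located minimum, by 1.4 kcal/mol. At the free-energy rung, going from electronic energy to free energy (harmonic, 1 atm) at B3LYP-D3(BJ)/def2-SVP in the gas phase lowers the barrier, counted from the reactant at its lowest located minimum, by 1.6 kcal/mol. With the low modes treated separately, going from electronic energy to free energy (low modes after Grimme, 1 atm) at B3LYP-D3(BJ)/def2-SVP in the gas phase lowers the barrier, counted from the reactant at its lowest located minimum, by 1.5 kcal/mol.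

Next we hold the structures still and let the method vary. Keeping the structures of the saddle point and of the minima on both sides as B3LYP-D3(BJ)/def2-SVP gave them, the barrier in electronic energy above the reactant at its lowest located minimum in the gas phase is 24.4 kcal/mol at B3LYP-D3(BJ)/def2-SVP, 32.6 kcal/mol at M06-2X/def2-TZVP, 30.7 kcal/mol at ωB97X-D/6-311+G(d,p), 30.2 kcal/mol at ωB97X-D/def2-SVP and 32.5 kcal/mol at ωB97M-V/def2-TZVP. We take the shifts one at a time on the board. For the first entry, in electronic energy in the gas phase, the change from B3LYP-D3(BJ)/def2-SVP to M06-2X/def2-TZVP//B3LYP-D3(BJ)/def2-SVP raises the barrier, counted from the reactant at its lowest located minimum, by 8.2 kcal/mol. For the second, in electronic energy in the gas phase, the change from B3LYP-D3(BJ)/def2-SVP to ωB97X-D/6-311+G(d,p)//B3LYP-D3(BJ)/def2-SVP raises the barrier, counted from the reactant at its lowest located minimum, by 6.3 kcal/mol. For the third, in electronic energy in the gas phase, the change from B3LYP-D3(BJ)/def2-SVP to ωB97X-D/def2-SVP//B3LYP-D3(BJ)/def2-SVP raises the barrier, counted from the reactant at its lowest located minimum, by 5.8 kcal/mol.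

Last, we surround the molecule with a continuum, and we have four cases to write down. In the first case, going from the gas phase to a conductor-like polarizable continuum model of toluene at B3LYP-D3(BJ)/def2-SVP, in electronic energy, moves the barrier, counted from the reactant at its lowest located minimum, by 0.9 kcal/mol, which counts as about the same. In the second, going from the gas phase to the SMD (solvation model based on density) continuum model of toluene at B3LYP-D3(BJ)/def2-SVP, in electronic energy, lowers the barrier, counted from the reactant at its lowest located minimum, by 1.2 kcal/mol. In the third, going from the gas phase to a conductor-like polarizable continuum model of acetonitrile at B3LYP-D3(BJ)/def2-SVP, in electronic energy, lowers the barrier, counted from the reactant at its lowest located minimum, by 2.0 kcal/mol. In the fourth, going from the gas phase to the SMD (solvation model based on density) continuum model of acetonitrile at B3LYP-D3(BJ)/def2-SVP, in electronic energy, lowers the barrier, counted from the reactant at its lowest located minimum, by 1.8 kcal/mol.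

Where does the step lead? The opening has a -1.3 kcal/mol reaction energy in electronic energy between the minima at the two ends of the path at B3LYP-D3(BJ)/def2-SVP in the gas phase. It also has a 6.9 kcal/mol reaction energy in electronic energy between the minima at the two ends of the path at ωB97M-V/def2-TZVP//B3LYP-D3(BJ)/def2-SVP in the gas phase.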